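Where along its path does the saddle point of this step lie, and does the step go with the others of its class?

Begin at the reactant end of the path, before any bond has started to change. The step as drawn is `C[Si](C)(C)[C:4](/[CH:3]=[CH:9]\[CH:8]=[CH:5]/[CH3:6])=[CH:2]\F>>C[Si](C)(C)/[C:4](=[CH:3]/[CH:9]=[CH:8]\[CH:5]=[CH2:6])[CH2:2]F`.

As drawn, from left to right, this step is a [1,7]-sigmatropic hydrogen shift.

Let us read the reactant atom by atom. Its carbon chain has seven atoms, in the order C2, C4, C3, C9, C8, C5, C6. Three carbon-carbon double bonds stand along that chain: C2-C4, C3-C9 and C8-C5. Single bonds link them: C4-C3 and C9-C8. One further single bond, C5-C6, joins the methyl group at the end of the chain. That methyl carbon, C6, holds the hydrogen that moves, H6.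

Now look at what the reacting atoms bear. C6 has three hydrogens in the reactant and nothing else besides its bond to C5. At the other end of the chain, C2 bears a fluorine atom and one hydrogen. Its neighbour C4 bears the trimethylsilyl group, bonded through silicon. C3, C9, C8 and C5 each bear one hydrogen.

Next, the bonds. One bond forms, H6-C2, and one breaks, H6-C6. The hydrogen thus passes from one end of the seven-carbon chain to the other, in the same step. The carbon skeleton stays connected as it was, but every bond along it changes its order. Walk down the chain from the methyl end. C6-C5 rises to a double bond. C5-C8 drops to a single bond. C8-C9 rises to a double bond. C9-C3 drops to a single bond. C3-C4 rises to a double bond. C4-C2 drops to a single bond.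

The product is `[CH2:6]=[CH:5]/[CH:8]=[CH:9]\[CH:3]=[C:4](/[CH2:2]F)[Si](C)(C)C`. Its three double bonds have each moved along by one position. C6 is now a methylene end. C2 now has two hydrogens and the fluorine, so it forms a fluoromethyl group on C4. The trimethylsilyl group stays on C4, which is now doubly bonded to C3.

Energies are electronic, at B3LYP-D3(BJ)/def2-SVP in the gas phase, counted from the minimum at the reactant end of the path; how far a bond has come means the share made of its change in Wiberg bond order between the path's two ends.

The barrier comes to 18.9 kcal/mol, the reaction energy to +4.3 kcal/mol.

The saddle point in numbers: H6-C2 1.36 Å (bond order 0.46) and H6-C6 1.37 Å (bond order 0.45).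

There the two forming and breaking bonds have come 51% of their way on the mean; in its class, 344 steps computed alike, the median is 50% and eight of ten lie between 46% and 53%: this step lies inside that span.

These steps split at their median reaction energy, -0.8 kcal/mol: the half with the lower reaction energies has its saddle points at a median of 49%, the other half at 51%: in this class the bonds have come less far at the saddle points of the steps with the lower reaction energies; this step is of the half with the higher reaction energies.

Beside two other classes computed alike, from the most downhill on, each with its median reaction energy and the median of how far the bonds have come at its saddle points: a hydride shift from boron to carbon in the Lewis adduct of a borane and a carbonyl compound, 180 steps: -37.6 kcal/mol, 11%; a gas-phase addition of the O-H bond of a single water or alcohol molecule across a carbonyl oxide, 45 steps: -31.3 kcal/mol, 27%; this step's class, 344 steps: -0.8 kcal/mol, 50%.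

On a next step of this step's class allow for 4 points to either side of the class's median: eight of ten or more of its steps lie within that; less far the lower that next step's reaction energy. On the same geometries the more reliable ωB97M-V/def2-TZVP gives this step a barrier of 27.1 kcal/mol.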